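`C/[N:4]=[N+:1](\C)[N-:7]C(=O)C(F)(F)F.C1CC1[CH:3]=[CH2:5]`

The question is to follow the step below along its path, from the two reactants to the ring that they make, and to state where its transition state lies and how high its barrier is.

The ring of atoms in which the bonds change has five members: N4, N1 and N7 from one reactant, C3 and C5 from the other. The reaction as drawn is `C/[N:4]=[N+:1](\C)[N-:7]C(=O)C(F)(F)F.C1CC1[CH:3]=[CH2:5]>>C[N:4]1[N:1](C)[N:7](C(=O)C(F)(F)F)[C@H:3](C2CC2)[CH2:5]1`. As drawn, from left to right, this step is a 1,3-dipolar cycloaddition of an azimine to an alkene.

Read the left side atom by atom. The chain of three nitrogens runs N4, N1, N7. N4 carries a methyl group and is joined to N1 by a double bond. N1, the middle atom, also carries a methyl group and has a formal positive charge. N7 has a formal negative charge and carries a carbonyl group that bears the trifluoromethyl group. In the other reactant, C3 and C5 are joined by a double bond. C3 carries the cyclopropyl group and one hydrogen, and C5 is a methylene end.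

Now read the right side. N4-C5 forms and N7-C3 forms, and these two new bonds close the ring. N4-N1 drops to a single bond, and C5-C3 drops to a single bond. The chain of three nitrogens stays whole inside the ring, and the formal charges on N1 and N7 are gone as drawn. The shape of the transition state is endo, with cyclopropyl as the reference group.

Energies and bond orders come in at this point. The level is B3LYP-D3(BJ)/def2-SVP in the gas phase and the energies are given in electronic energy, unless something else is named; a barrier is counted from the complex of the two partners. By bond order is meant the Wiberg bond order in the IAO basis, by charge the IAO charge.

The atoms to watch on the way are N4 with C5, and N7 with C3. 27% into the stretch of the path in which the bonds change, the electronic energy at B3LYP-D3(BJ)/def2-SVP in the gas phase stands at 8.8 kcal/mol above the complex of the two partners; N4-C5 is 2.37 Å long (bond order 0.16), N7-C3 is 2.47 Å long (0.11).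

Where does the transition state lie? The transition state comes at 51% of the stretch of the path in which the bonds change. Judged by how far the bond changes have come, the transition state is early. The path has a single stage.

How high does the transition state stand? The calculation finds a barrier in electronic energy above the complex of the two partners at B3LYP-D3(BJ)/def2-SVP in the gas phase that comes to 12.8 kcal/mol. Beside it stands a barrier in electronic energy above the complex of the two partners at ωB97M-V/def2-TZVP//B3LYP-D3(BJ)/def2-SVP in the gas phase that comes to 17.1 kcal/mol.

Past the transition state, look again at N4 with C5, and at N7 with C3. 75% into the stretch of the path in which the bonds change, the electronic energy at B3LYP-D3(BJ)/def2-SVP in the gas phase stands at 2.9 kcal/mol above the complex of the two partners; N4-C5 is 1.73 Å long (bond order 0.80), N7-C3 is 1.95 Å long (0.61). The point at 75% of that stretch is not the path's end: its energy stands 37.8 kcal/mol above the minimum at the product end of the path. The step has a reaction energy of -34.9 kcal/mol in electronic energy between the minima at the two ends of the path at B3LYP-D3(BJ)/def2-SVP in the gas phase.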